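How far along its path does the saddle point of this step lie, and does the step go with its class? At the reactant end of the path, before any bond has started to change, two separate molecules are present. The reaction as drawn is `C[C:4](=[O:2])[C:7](C1CCC1)=[C:10]=[O:8].[CH:3]#[CH:6]>>C[c:4]1[o:2][cH:3][cH:6][c:10](=[O:8])[c:7]1C1CCC1`. As drawn, from left to right, this step is a [4+2] cycloaddition of an alpha-oxoketene with an alkyne to a 4H-pyran-4-one.

One partner, `C[C:4](=[O:2])[C:7](=[C:10]=[O:8])C1CCC1`, is the alpha-oxoketene. C4 is the carbonyl carbon of an acetyl group, and O2 is its oxygen. C4 is joined to C7, C7 is double-bonded to C10, and C10 is the central carbon of the ketene, double-bonded to O8. The reacting framework of this molecule is therefore the run of atoms O2, C4, C7 and C10. The other partner, `[CH:3]#[CH:6]`, is the alkyne: C3 and C6 are joined by a triple bond, and each carries one hydrogen.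

The groups at the reacting atoms are few. C4 bears a methyl group. C7 bears a cyclobutyl group, attached through one of its ring carbons, beside the acetyl group. C10 bears O8 and has no further substituent. C3 and C6 bear hydrogen alone, so the alkyne brings no group to either reacting atom.

Two new bonds lead to the product. O2-C3 forms between the acetyl oxygen and one alkyne carbon. C10-C6 forms between the central ketene carbon and the other alkyne carbon. No link between two atoms is lost: every connection in the reactants is still there in the product. The remaining changes lie in the bond orders. C4-C7 rises to a double bond. O2-C4 drops to a single bond. C7-C10 drops to a single bond. C3-C6, a triple bond in the alkyne, is a double bond in the product. C10-O8 is drawn as a double bond on both sides.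

The product, `C[c:4]1[o:2][cH:3][cH:6][c:10](=[O:8])[c:7]1C1CCC1`, has a six-membered ring of one oxygen and five carbons. Going round it, the ring atoms are C4, O2, C3, C6, C10 and C7. The methyl group remains on C4, next to the ring oxygen O2. The cyclobutyl group remains on C7, between C4 and the carbonyl carbon C10. C3 and C6 keep their hydrogens, and O8 stands on C10 as the carbonyl oxygen.

Counted from the complex of the two partners, the energies are electronic, at B3LYP-D3(BJ)/def2-SVP in the gas phase; how far a bond has come is measured by the share made of its change in Wiberg bond order from end to end of the path. This step's barrier is 21.4 kcal/mol and its reaction energy -61.9 kcal/mol. At the saddle point O2-C3 measures 2.16 Å (bond order 0.20) and C10-C6 measures 2.08 Å (bond order 0.33). The 286 steps of its class, computed alike, have a median of 24% for how far the two forming bonds have come at the saddle point, and eight of ten lie between 15% and 27%; here it is 24% on the mean: this step lies inside that span. Of these steps the half with a reaction energy of -58.4 kcal/mol or under has its saddle points at a median of 23%, the other half at 25%: in this class the bonds have come less far at the saddle points of the more downhill steps; this step is of the more downhill half. Three classes, computed alike and ordered by their median reaction energies, each with that median and, behind it, the median of how far the bonds have come at its saddle points: this step's own class, 286 steps: -58.4 kcal/mol, 24%; 212 steps of the kind a 1,3-dipolar cycloaddition of an azimine to an alkene: -29.1 kcal/mol, 38%; 72 steps of the kind a [2,3]-sigmatropic rearrangement of a propargylic sulfenate to an allenyl sulfoxide: +4.1 kcal/mol, 50%. Over the steps of this step's class the bond in O2-C3's place is the further along at the saddle point in 0 of every 100, the one in C10-C6's place in 66; in 34 the two are level or no call can be made; for this step no call can be made. In this step's class the bonds have come within 9 points of the class's median in eight of ten or more of the steps: so much to allow for on a next step of the class; less far the more downhill that next step is. At the more reliable ωB97M-V/def2-TZVP the median reaction energy for the [2,3]-sigmatropic rearrangement of a propargylic sulfenate to an allenyl sulfoxide would be about -4 kcal/mol in place of +4.1 kcal/mol, so over half of the steps counted for it are downhill, not uphill.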